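The forecaster thought first of the four-membered cyclic imine on the left of the arrow. The step as drawn is `CO[C:7]1=[N:4][C@@H:1](C)[CH2:2]1>>CO[C:7](/[N:4]=[CH:1]/C)=[CH2:2]`. In the ring, C7 carries the methoxy group and is doubly bonded to N4, and N4 is joined to C1, which bears the methyl group. C2, a methylene carbon, is bonded to both C1 and C7, and that makes the ring of four atoms. On the right the ring is open: C2-C1 breaks, C2-C7 rises to a double bond, N4-C1 rises to a double bond and C7-N4 drops to a single bond. The step drawn here, read from left to right, is a four-electron ring opening of a 1-azetine.

What can be argued from the drawing alone? The forecaster reasoned that the methoxy group on C7 should feed electron density into the developing double bond to C2. It reasoned that this should lower the barrier somewhat relative to an unsubstituted ring. The methyl group on C1 was thought to stabilise the incipient imine carbon slightly. The forecaster concluded that the barrier should lie a bit below that of a plain opening of this type. The forecaster expected C2-C1 to be substantially broken at the saddle point, with the new double bonds only partly formed. The forecaster reasoned that the ring nitrogen should make the step moderately exothermic. It pictured the geometric change as spread over the whole ring, and it concluded that the transition state should be central.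

What does the path between the two ends look like? The path runs in one stage. The frequencies hold a single imaginary frequency of 579i cm-1.

How high is the climb, then? Unless something else is named, an energy here is an electronic energy at PBE0-D3(BJ)/def2-SVP on geometries from B3LYP-D3(BJ)/def2-SVP in the gas phase, and a barrier is counted from the reactant at its lowest located minimum. The calculation arrives at a barrier of 37.7 kcal/mol in electronic energy above the reactant at its lowest located minimum at PBE0-D3(BJ)/def2-SVP//B3LYP-D3(BJ)/def2-SVP in the gas phase. The blind forecast of 33.0 kcal/mol for the barrier in electronic energy above the reactant at its lowest located minimum at PBE0-D3(BJ)/def2-SVP//B3LYP-D3(BJ)/def2-SVP in the gas phase was 4.7 kcal/mol too low.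

And what separates the two ends of the step? The answer comes as a reaction energy of 4.2 kcal/mol in electronic energy between the separate, relaxed molecules of the two sides at PBE0-D3(BJ)/def2-SVP//B3LYP-D3(BJ)/def2-SVP in the gas phase. At this level the step is uphill, so the forecast that it would be moderately exothermic does not hold.

Next comes the geometry, and the one distance that has to be known concerns the two carbons of the bond that breaks. The optimised path starts from a C2-C1 distance of 1.57 Å at the reactant end of the path and reaches a C2-C1 distance of 2.17 Å at the transition state. The forecast of 2.15 Å for C2-C1 was 0.02 Å too short, which counts as a hit.

A distance says nothing about the electrons, so what do they do meanwhile? The charges are IAO charges and the bond orders are of Wiberg's kind, in the IAO basis, at B3LYP-D3(BJ)/def2-SVP. On the methylene end the count runs from -0.30 e on C2 at the reactant end of the path to -0.41 e on C2 at the transition state. At the other end of the breaking bond it runs from 0.04 e on C1 at the reactant end of the path to 0.08 e on C1 at the transition state.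

Which bond orders answer the question of progress? The bond on its way out shows a bond order of 0.55 for C2-C1. The other three stand at a bond order of 1.29 for C2-C7, a bond order of 1.32 for N4-C1 and a bond order of 1.46 for C7-N4. C2-C1 has covered 48% of the way to its product bond order.

What remains to be asked is where the top stands along the path. The blind forecast that the transition state would be central holds: this is a central transition state.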